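The forecaster saw the drawn structures and the bonds that change, and it saw no number of the calculation. The step as drawn is `C(C)(Oc1cc(-c2cc(n[n:2]c2)-c2ccccc2)ccc1)C.c1(F)ccc([CH2:9][Br:5])cc1>>c1ccc(-c2n[n+:2]([CH2:9]c3ccc(cc3)F)cc(-c3cc(ccc3)OC(C)C)c2)cc1.[Br-:5]`. The change drawn is a halide displacement at carbon by a pyridine-type nitrogen. The substrate carries a six-membered ring with two adjacent nitrogens, and N2 is one of them. In the fluorobenzyl bromide, C9 is the methylene carbon that bears Br5. N2-C9 forms and C9-Br5 breaks, and the two neutral reactants give a cation and a bromide anion.

The forecaster reasoned that nothing would stabilise the growing separation of charge between the two partners. It judged N2 to be the more open of the two ring nitrogens because the phenyl group sits next to the other one. The adjacent nitrogen was thought to lower the basicity somewhat. The forecaster argued that the large aryl-substituted ring could spread the positive charge. C9 should be a good substitution centre because the attached ring would conjugate with it at the saddle point. The forecaster judged bromide to be a good leaving group. It assumed that the free energy correction would add only a little, since both states are bimolecular aggregates. It pictured a late transition state with the carbon-bromine bond well stretched. The forecaster expected N2-C9 to remain clearly longer than its final value at the transition state, since benzylic looseness would keep it from being shorter. The forecaster concluded with one figure for the barrier and one length for each changing bond.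

Behind the energies and geometries stands OrbMol v2, a neural network potential. Throughout, counting starts at the partners' complex, in gas-phase free energy (Grimme's treatment of low modes, at 298 K and 1 atm), save where noted. The calculation assigns the step a barrier of 31.6 kcal/mol. The blind forecast of 23.0 kcal/mol for the barrier was 8.6 kcal/mol too low. The path was followed from a single initial conformer.

Now the geometry. Here bond orders (Wiberg) and charges were taken from GFN2-xTB. The three reacting atoms span an angle N2-C9-Br5 of 168° at the saddle point. The bond to the leaving bromine has a C9-Br5 bond order of 0.38 in the transition state. Its two computed lengths are C9-Br5 at 1.96 Å at the path's start and C9-Br5 at 2.60 Å in the transition state. The forecast of 2.55 Å for C9-Br5 came out 0.05 Å too short. On the nitrogen side, the computed structure shows an N2-C9 bond order of 0.42. The corresponding lengths are N2-C9 at 1.48 Å at the path's end and N2-C9 at 1.91 Å in the transition state. The guess of 2.03 Å for N2-C9 lay 0.12 Å too long. The potential approximates ωB97M-V with def2-TZVPD.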